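Student: If I change the level of theory, how far does the barrier of this azide and alkene step differ?

Tutor: Let us begin with the drawing, and take the answer one level at a time: `COc1ccc([N:3]=[N+:4]=[N-:8])cc1.C/[CH:6]=[CH:9]\C=O>>COc1ccc([N:3]2[N:4]=[N:8][C@H:9](C=O)[C@@H:6]2C)cc1`. N3 carries the benzene ring, and a methoxy group stands para to it on that ring. N4 sits next to N3 and bears the formal plus charge, and N8 at the end of the chain bears the formal minus charge. On the alkene, C6 carries a methyl group and C9 carries the carbonyl group. Two bonds form, N3-C6 and N8-C9. They close a ring of five atoms in the product: N3, N4, N8, C9 and C6. C6-C9 drops to a single bond, and so does N3-N4.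

As drawn, from left to right, this step is a 1,3-dipolar cycloaddition of an azide to an alkene.

The saddle point and the minima on both sides were optimised at B3LYP-D3(BJ)/def2-SVP. At the saddle point the reacting atoms form a ring of five atoms, and the arrangement is s-cis: the oxygen of the carbonyl group on C9 lies on the same side of its bond to C9 as the double bond C6-C9. Every other level here is a single point on those structures.

Now two questions. How high is the saddle point, and how much energy separates the two sides? And how far do these numbers differ from level to level?

Take the geometry's own level as the starting place: what follows is electronic energy at B3LYP-D3(BJ)/def2-SVP in the gas phase, with each barrier counted from the separated molecules, wherever nothing else is named. For this step the calculation finds a barrier that comes to 10.6 kcal/mol above the separated molecules, in electronic energy at B3LYP-D3(BJ)/def2-SVP in the gas phase. Between the two sides stands a -22.4 kcal/mol reaction energy between the separate, relaxed molecules of the two sides, in electronic energy at B3LYP-D3(BJ)/def2-SVP in the gas phase.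

We go one functional after another, beginning with the level that shares its basis set with the geometry's own. Its single point yields a barrier that comes to 19.1 kcal/mol above the separated molecules, in electronic energy at B3LYP/def2-SVP//B3LYP-D3(BJ)/def2-SVP in the gas phase. From B3LYP-D3(BJ)/def2-SVP to B3LYP/def2-SVP//B3LYP-D3(BJ)/def2-SVP the barrier, counted from the separated molecules, rises by 8.5 kcal/mol; both barriers are in electronic energy in the gas phase. For the two sides, this single point has a -14.7 kcal/mol reaction energy between the separate, relaxed molecules of the two sides, in electronic energy at B3LYP/def2-SVP//B3LYP-D3(BJ)/def2-SVP in the gas phase.

The remaining level differs from the geometry's own in both functional and basis set. On the same structures it yields a barrier that comes to 15.7 kcal/mol above the separated molecules, in electronic energy at ωB97M-V/def2-TZVP//B3LYP-D3(BJ)/def2-SVP in the gas phase. Its figure for the two sides is a -27.5 kcal/mol reaction energy between the separate, relaxed molecules of the two sides, in electronic energy at ωB97M-V/def2-TZVP//B3LYP-D3(BJ)/def2-SVP in the gas phase. That leaves the shift you asked about: from B3LYP-D3(BJ)/def2-SVP to ωB97M-V/def2-TZVP//B3LYP-D3(BJ)/def2-SVP the barrier, counted from the separated molecules, rises by 5.1 kcal/mol; both barriers are in electronic energy in the gas phase.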